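On seeing the structures, the forecaster pictured the five-membered ring as the place to start. The step is drawn as `C[C:8]1=[C:6](c2cccnc2)[O:1][C:7](=[O:9])[C:5]1=[O:2]>>C[C:8]([C:6](c1cccnc1)=[O:1])=[C:5]=[O:2].[C-:7]#[O+:9]`. The step drawn here, read from left to right, is a loss of carbon monoxide from a furan-2,3-dione to an alpha-oxoketene.

Going round the ring as drawn, O1 is joined to C6 and C7, and C7 carries O9 and is joined to C5. C5 carries O2 and is joined to C8, which bears the methyl group, and C8 closes the ring at C6, which bears the pyridyl ring. Two ring bonds break, O1-C7 and C7-C5, and C7 departs with O9 as carbon monoxide, with C7-O9 rising to a triple bond. C8-C6 drops to a single bond. C5-C8 rises to a double bond, and C5 becomes the central carbon of the ketene, bound to O2. O1-C6 rises to a double bond, and C6 becomes a ketone carbon next to the pyridyl ring.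

The forecaster reasoned that the cost of cleaving two ring bonds would stand against the strength of the triple bond in carbon monoxide. It thought that a thermal loss of this sort would need forcing heat, and it inferred its figure for the barrier from that. The forecaster judged that a bond between two carbonyl carbons would be the weakest in the ring. It expected C7-C5 to have progressed less in length at the saddle point. The forecaster reasoned that cleaving O1-C7 would turn the lactone oxygen into a ketone oxygen conjugated with the aryl ring. It expected O1-C7 to be stretched more. The forecaster reasoned that substantial bonding to C7 would remain at the saddle point, and it concluded that the transition state would be central.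

The calculation can now be taken item by item, beginning with the energy. For everything that comes next, the level is ωB97M-V/def2-TZVP//B3LYP-D3(BJ)/def2-SVP in the gas phase and the energies are given in electronic energy, unless something else is named; a barrier is counted from the reactant at its lowest located minimum. Between the two sides of the equation the calculation places a 16.3 kcal/mol reaction energy in electronic energy between the separate, relaxed molecules of the two sides at ωB97M-V/def2-TZVP//B3LYP-D3(BJ)/def2-SVP in the gas phase. As for the climb to the saddle point, the barrier in electronic energy above the reactant at its lowest located minimum in the gas phase, always with the saddle point and the minima on both sides as optimised at B3LYP-D3(BJ)/def2-SVP, comes to 35.1 kcal/mol at B3LYP-D3(BJ)/def2-SVP, 33.2 kcal/mol at B3LYP-D3(BJ)/6-31G(d), 32.8 kcal/mol at M06-2X/6-311+G(d,p), 38.7 kcal/mol at PBE0-D3(BJ)/def2-TZVP and 32.8 kcal/mol at ωB97M-V/def2-TZVP. The blind forecast of 36.0 kcal/mol for the barrier in electronic energy above the reactant at its lowest located minimum at ωB97M-V/def2-TZVP//B3LYP-D3(BJ)/def2-SVP in the gas phase lies 3.2 kcal/mol over the calculated value.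

The geometry comes next, starting with the bond from C7 to the ring oxygen. The optimised ring has O1-C7 measuring 1.38 Å at the reactant end of the path, and the saddle point has O1-C7 measuring 2.13 Å at the transition state. The forecast of 2.05 Å for O1-C7 is 0.08 Å shorter than the calculated value and counts as a hit. On the other side of the departing carbon, the path starts with C7-C5 measuring 1.55 Å at the reactant end of the path and arrives at C7-C5 measuring 2.14 Å at the transition state. The forecast of 1.85 Å for C7-C5 is 0.29 Å shorter than the calculated value.

How far has the electronic structure gone at that point? For this question, bond orders are Wiberg bond orders in the IAO basis and charges are IAO charges, at B3LYP-D3(BJ)/def2-SVP. The departing carbon keeps an O1-C7 bond order of 0.21 at the transition state and a C7-C5 bond order of 0.31. Within the departing unit, the saddle point has a C7-O9 bond order of 2.41. The other fragment carries an O1-C6 bond order of 1.59, a C5-C8 bond order of 1.44 and a C8-C6 bond order of 1.18. The charge on C7 goes from 0.47 e on C7 at the reactant end of the path to 0.25 e on C7 at the transition state. Along the path the bonds change in one stage. Along the path O1-C7 changes before C7-C5. O1-C7 stands at 80% of its change in bond order at the transition state, and C7-C5 stands at 65% of its change in bond order. On average the two breaking bonds stand at 72% of their change in bond order. The blind forecast that the transition state would be central does not hold: the saddle point is late.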